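Start with the drawing. In `N#C[C:3]1=[C:9](c2ccco2)[C@H:8]2O[C@@H:2]1[CH:5]=[CH:6]2` two bridgehead carbons, C2 and C8, are tied together by an oxygen bridge and by two two-carbon bridges. One carbon bridge, C5-C6, is a plain alkene with only hydrogens on it. The other, C3-C9, is also an alkene, with the cyano group on C3 and the furyl group on C9. So C2 has the cyano-bearing carbon on one side and a bare alkene carbon on the other, and C8 has the furyl-bearing carbon on one side and a bare alkene carbon on the other.

That skeleton can come apart in two ways, and in each of them two bonds break. One way, the bare bridge leaves: C8-C6 and C2-C5 break, as drawn in `N#C[C:3]1=[C:9](c2ccco2)[C@H:8]2O[C@@H:2]1[CH:5]=[CH:6]2>>N#C[c:3]1[c:9](-c2ccco2)[cH:8]o[cH:2]1.[CH:6]#[CH:5]`. This gives acetylene and a furan ring built from C2, C3, C9, C8 and the oxygen, with the cyano and furyl groups still on it. The other way, the substituted bridge leaves: C8-C9 and C2-C3 break, as drawn in `N#C[C:3]1=[C:9](c2ccco2)[C@H:8]2O[C@@H:2]1[CH:5]=[CH:6]2>>N#C[C:3]#[C:9]c1ccco1.o1[cH:8][cH:6][cH:5][cH:2]1`. This gives plain furan, built from C2, C5, C6, C8 and the oxygen, and an alkyne carrying the cyano and furyl groups.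

From the structures alone, the forecaster reasoned that the main question would be which pair of breaking bonds would lead to the better stabilised transition state. It reasoned that a triple bond developing between C3 and C9 would be conjugated with the cyano and furyl groups. In the forecaster's view, departing acetylene would have no substituent to take up the developing pi density. The forecaster expected that the path shedding the substituted bridge would have the lower barrier, mainly through that conjugation. The forecaster guessed a size for the gap as well.

Energies are given in electronic energy at ωB97M-V/def2-TZVP//B3LYP-D3(BJ)/def2-SVP in the gas phase, unless something else is named, and a barrier is counted from the reactant at its lowest located minimum. Now the order of the two barriers: the blind forecast that the loss of more substituted bridge path would have the lower barrier holds: the barrier in electronic energy above the reactant at its lowest located minimum at ωB97M-V/def2-TZVP//B3LYP-D3(BJ)/def2-SVP in the gas phase on the loss of more substituted bridge path, 39.9 kcal/mol, is lower than that on the loss of less substituted bridge path, 43.7 kcal/mol. The blind forecast of 6.0 kcal/mol for the gap by which the loss of more substituted bridge path would lie below the other, both barriers taken in electronic energy above the reactant at its lowest located minimum at ωB97M-V/def2-TZVP//B3LYP-D3(BJ)/def2-SVP in the gas phase, came out 2.2 kcal/mol too large.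

Charges are IAO charges and bond orders are Wiberg bond orders in the IAO basis, at B3LYP-D3(BJ)/def2-SVP. Take the bare bridge on its way out. The bonds to look at are C8-C6 and C2-C5, which tie acetylene to the bridgeheads. The optimised saddle point has lengths of 2.18 Å for C8-C6 and 2.16 Å for C2-C5 at the transition state of the loss of less substituted bridge path. C8-C6 at the transition state of the loss of less substituted bridge path, 2.18 Å, and C2-C5, 2.16 Å, are about the same, and C8-C6 and C2-C5 are about equally far along at the transition state of the loss of less substituted bridge path. The two carbons of that bridge come to C5 with a charge of -0.21 e at the transition state of the loss of less substituted bridge path and C6 with a charge of -0.20 e.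

Now the substituted bridge, with the cyano group at one end and the furyl group at the other. Its saddle point has lengths of 2.05 Å for C8-C9 and 2.27 Å for C2-C3 at the transition state of the loss of more substituted bridge path. Within this path, C2-C3 at the transition state of the loss of more substituted bridge path, 2.27 Å, is longer than C8-C9, 2.05 Å. The two carbons that leave with those groups come to C3 with a charge of -0.13 e at the transition state of the loss of more substituted bridge path and C9 with a charge of -0.03 e.

Where do the two saddle points sit along their paths? The transition state is late in both paths. Turning to the bridgeheads, which end up in a furan ring in either path, the two paths are about the same in the charge on C8 and the charge on C2, all at the transition state.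

With both saddle points in view, the two paths can be set against each other. The loss of more substituted bridge path is favoured over the loss of less substituted bridge path, of the paths computed. In numbers, the barrier in electronic energy above the reactant at its lowest located minimum at ωB97M-V/def2-TZVP//B3LYP-D3(BJ)/def2-SVP in the gas phase of the loss of less substituted bridge path lies 3.8 kcal/mol above that of the loss of more substituted bridge path.

What about the separated products on each side? The reaction energy in electronic energy between the separate, relaxed molecules of the two sides at ωB97M-V/def2-TZVP//B3LYP-D3(BJ)/def2-SVP in the gas phase on the loss of more substituted bridge path, 21.5 kcal/mol, is higher than that on the loss of less substituted bridge path, 20.1 kcal/mol.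

There is a second pair of barriers to set beside these. The barrier in electronic energy above the reactant at its lowest located minimum at B3LYP-D3(BJ)/def2-SVP in the gas phase on the loss of less substituted bridge path, 40.2 kcal/mol, is higher than that on the loss of more substituted bridge path, 32.6 kcal/mol.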